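The reactant `CO[C:2]([C:9](=[OH+])[C:4](Cl)=[CH2:6])=[CH2:3]` carries a methoxy group on C2 and a chlorine atom on C4, and the carbon between them, C9, bears a protonated carbonyl oxygen, which holds the formal positive charge of the cation. The product on the right is `CO[C:2]1=[C:9](O)[C+:4](Cl)[CH2:6][CH2:3]1`. As drawn, from left to right, this step is a Nazarov cyclisation.

Five carbons make up the reacting chain, running C3, C2, C9, C4, C6 along the backbone. C3 and C6 are its two ends, both unsubstituted methylene carbons, each tied by a double bond to its neighbour: C3 to C2, C6 to C4. Neither end bears any group beyond its two hydrogens. C9 stands in the middle of the chain, so the methoxy group and the chlorine atom sit on the two carbons directly bonded to it.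

One bond forms in this step, C6-C3, and it joins the two methylene ends. C6-C4 drops to a single bond, and C2-C3 drops to a single bond. The new bond closes a five-membered ring of C2, C3, C6, C4 and C9, all of them carbon. In the product the methoxy group remains on C2, the oxygen on C9 is a neutral hydroxyl group, the formal positive charge stands on C4 beside its chlorine, C3 and C6 are ring methylene carbons, and a double bond joins C2 to C9.

Both barriers are electronic energies in the gas phase, counted from the reactant at its lowest located minimum, on geometries from B3LYP-D3(BJ)/def2-SVP. From B3LYP/def2-SVP to B3LYP-D3(BJ)/def2-SVP this step's barrier goes from 16.3 kcal/mol to 15.2 kcal/mol: by -1.1 kcal/mol. That move has a median of -1.4 kcal/mol in its class (133 steps computed alike) and runs from -2.2 kcal/mol to -0.6 kcal/mol in eight of ten: this step lies inside that span. What to allow for on a next step of this class computed alike: 0.8 kcal/mol around the barrier at B3LYP/def2-SVP with the class's median added, as in eight of ten or more of these steps. For this step the sum is 14.9 kcal/mol and the barrier at B3LYP-D3(BJ)/def2-SVP 15.2 kcal/mol: 0.3 kcal/mol apart, within the allowance; without the median added the miss is 1.1 kcal/mol; this step is one of the 133 steps counted.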